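The bonds that have to be made and broken are named by the atom labels of the reaction: `[BH3-:3][NH3+:9].C[C:8](c1cc(F)cc(F)c1)=[O:1]>>[BH2:3][NH2:9].C[C@@H:8](c1cc(F)cc(F)c1)[OH:1]`. The step drawn here, read from left to right, is a transfer of two hydrogens from an amine borane to a carbonyl group. Two bonds form, H3-C8 and H9-O1, and two bonds break, B3-H3 and H9-N9. The left side holds two molecules. In the amine borane, a single bond joins B3 to N9. B3 bears three hydrogens, one of them H3, and N9 bears three hydrogens, one of them H9. As drawn, B3 carries a formal negative charge and N9 a formal positive charge. The other molecule is a ketone. Its carbonyl carbon C8 is joined by a double bond to O1, and it also bears a methyl group and a six-membered benzene ring. That ring carries two fluorine atoms, each meta to the ring carbon bound to C8, and hydrogen on its other three free positions. O1 bears no hydrogen in the ketone, and neither does C8. In the step, H3 passes from B3 to C8, and H9 passes from N9 to O1. C8-O1 drops to a single bond. The methyl group and the fluorinated ring stay on C8 as drawn, and neither takes part in a listed bond change. New on the right is a secondary alcohol, with a hydroxyl group on O1 and a stereocentre at C8, drawn in one configuration. The boron-nitrogen product is neutral as drawn, with two hydrogens left on B3 and two on N9.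

Barriers from the separated molecules, in electronic energy, in the gas phase, on geometries optimised at B3LYP-D3(BJ)/def2-SVP. This step's barrier is 2.1 kcal/mol at B3LYP-D3(BJ)/def2-SVP and 7.4 kcal/mol at ωB97M-V/def2-TZVP: it moves by +5.3 kcal/mol. That move has a median of +5.4 kcal/mol in its class (34 steps computed alike) and runs from +5.1 kcal/mol to +6.3 kcal/mol in eight of ten: this step lies inside that span. For a next step of this class computed alike: add the class's median to the barrier at B3LYP-D3(BJ)/def2-SVP and allow for 0.9 kcal/mol: so near the sum came to the barrier at ωB97M-V/def2-TZVP in eight of ten or more of these steps. Tried on this step: 7.5 kcal/mol expected, 7.4 kcal/mol found at ωB97M-V/def2-TZVP: off by 0.1 kcal/mol, inside the allowance.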